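In `n1c(nc2c(c1NC(c1ccc(cc1)-[c:11]1[n:6][n:10][c:1](C)[n:7][n:3]1)=O)ncn2CC)OCCc1ccccc1.C1[C@H]2C[C@@H](C1)[CH:5]=[CH:8]2>>c1(ccc(C(Nc2c3c(n(cn3)CC)nc(n2)OCCc2ccccc2)=O)cc1)[C@@:11]12[N:6]=[N:10][C@:1]([N:7]=[N:3]2)([C@H:5]2[C@@H]3CC[C@H]([C@H:8]21)C3)C`, the substrate's ring of four nitrogens and two carbons bears a methyl group on C1 and, on C11, a benzene ring that carries an amide group at its para position. C1 and C11 stand opposite each other in that ring, with two nitrogens between them on each side. The norbornene offers the double bond C8-C5, and each of these two carbons holds one hydrogen and is bonded to a bridgehead carbon of the bicycle. As drawn, the step is a cycloaddition of an alkene to a tetrazine, as far as the bicycle that still holds nitrogen.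

Setting the two sides of the drawing beside each other, C11-C8 and C1-C5 are the new bonds. C8-C5 turns into a single bond. In the nitrogen ring, C11-N6, C11-N3, N10-C1 and C1-N7 each drop to a single bond, while N6-N10 and N7-N3 each rise to a double bond. In the product, C1 and C11 are linked by three bridges: two of two nitrogens each, and one made of C5 and C8.

The structures leave several questions open. C11 carries the benzene ring and C1 the methyl group: do the bonds forming at these two carbons have the same length at the transition state? What are the bond orders in the ring? Which partner gives up electrons? What is the barrier, and where does the step finish in energy? The source of both energies and geometries is OrbMol v2, which is a neural network potential. The potential was fitted to ωB97M-V/def2-TZVPD. A small network trained on similar steps at the potential's target DFT level corrected geometries and energies alike.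

Throughout, GFN2-xTB gave charges and Wiberg bond orders. C11-C8 in the transition state, 2.20 Å, is longer than C1-C5, 2.15 Å. The product offers the comparison, with C11-C8 measuring 1.56 Å in the path's last minimum and C1-C5 measuring 1.55 Å at the path's product end. At the transition state the new links carry a C11-C8 bond order of 0.27 at the transition state and a C1-C5 bond order of 0.30, and the alkene bond shows a C8-C5 bond order of 1.51. The ring bonds at C11 stand at a C11-N6 bond order of 1.25 and a C11-N3 bond order of 1.22. Those at C1 show an N10-C1 bond order of 1.25 and a C1-N7 bond order of 1.22. The nitrogen-nitrogen bonds carry an N6-N10 bond order of 1.51 and an N7-N3 bond order of 1.56.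

As for the electrons, the norbornene has given up electron density at the transition state, and the substrate has taken up electron density at the saddle point.

Now the energies. Here, energies are gas-phase electronic energy, counted from the separated molecules. The two reactants face a 7.9 kcal/mol barrier. The bicycle that holds nitrogen comes with a -29.2 kcal/mol reaction energy between the isolated, relaxed molecules of both sides. The barrier comes from a single initial conformer.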